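`CC1=NC[C@H](c2cc[c:2]([I:4])cc2)CC(=O)O1.[Cu:1]<-1([N:3]2C(=O)CCC2)<-[n]2c(-c3cccc[n]13)cccc2`

The organic partner is an aryl iodide, with iodine I4 bound to ring carbon C2 and a seven-membered imidate lactone ring para to C2, and it meets a copper complex in this step: `CC1=NC[C@H](c2cc[c:2]([I:4])cc2)CC(=O)O1.[Cu:1]<-1([N:3]2C(=O)CCC2)<-[n]2c(-c3cccc[n]13)cccc2>>[Cu:1]<-1([N:3]2C(=O)CCC2)([I:4])([c:2]2ccc(cc2)[C@H]2CN=C(C)OC(=O)C2)<-[n]2c(-c3[n]1cccc3)cccc2`. The drawing shows an oxidative addition of an aryl halide to a neutral copper complex. Arrows in the drawing mark ligands that give both electrons of the bond. OrbMol v2 (a neural network potential) yielded coordinates and energies. In the starting complex Cu1 bears bipyridine and a deprotonated pyrrolidinone. The pyrrolidinone ring is five-membered, with N3 bonded to Cu1 and to the carbonyl carbon. At the start the two drawn molecules form one complex. At the start the aryl halide lies beside the complex and is not bound to Cu1, so the barrier holds its whole approach. This is a single step of the cycle, from a complex taken as already formed. As drawn, Cu1-C2 and Cu1-I4 form while C2-I4 breaks. In the final form Cu1 carries C2, I4, N3 and both bipyridine nitrogens.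

The forecaster was given the drawing, the kind of step, the method and a note on the starting form, and no number. The forecaster saw Cu1 as an electron-rich three-coordinate centre, whose bipyridine and amidate nitrogens pushed charge toward the antibonding orbital of C2-I4, yet it judged that trivalent copper would be strained and resisted by this metal. It credited the amidate as a good donor that supported trivalent copper, and it dismissed the para ring as remote and nearly neutral, offering little activation. The forecaster reasoned that iodide, the easiest halide to break, pointed to a concerted three-centre saddle. A weak contact of iodine with the metal or amidate was thought to stabilise the start, and charge separation with no surrounding medium, along with the method's dislike of trivalent copper, pointed to a high barrier. It weighed the new bonds to Cu1 against a crowded product and judged the step mildly uphill. It reasoned that this uphill character made for a fairly late saddle, with Cu1-C2 already near its final length and C2-I4 clearly stretched.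

OrbMol v2 was fitted to ωB97M-V/def2-TZVPD; a small network trained at that level on like steps corrected the electronic energies. All three points were computed with paired spins, as a singlet. The electronic energies hold no zero-point energy. The measure is gas-phase electronic energy, from the first minimum. The step climbs over a barrier of 28.0 kcal/mol. The start is one located arrangement of the partners, in one conformer, which need not be the lowest. For the barrier the guess came to 27.0 kcal/mol, 1.0 kcal/mol too low. Counted from the start, the final form is 22.4 kcal/mol higher. On the end minus the start the forecaster gave 8.0 kcal/mol, which is 14.4 kcal/mol too low. The final form then faces a return barrier of 5.6 kcal/mol. C2-I4 goes from 2.09 Å in the starting form to 2.42 Å at the top of the barrier and to 3.30 Å in the final form. For C2-I4 in the transition state the guess was 2.40 Å, 0.02 Å too short. Cu1-I4 passes from 2.53 Å at the top of the barrier to 2.55 Å in the final form. Cu1-N3 runs from 1.98 Å at the top of the barrier to 1.90 Å in the final form. The angle C2-Cu1-I4 runs from 63° at the top of the barrier to 95° in the final form. The angle N3-Cu1-C2 goes from 101° at the top of the barrier to 81° in the final form. Cu1-C2 is 2.04 Å at the top of the barrier and 1.90 Å in the final form. The guess for Cu1-C2 in the transition structure, 2.00 Å, lay 0.04 Å too short.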